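Look at the reactant `C[C@:5](O)([NH2:9])[NH:1][OH:8]` as drawn. C5 is a saturated carbon with four substituents: a methyl group, a hydroxyl group, the amino nitrogen N9 and the nitrogen N1. N1 has one hydrogen and the hydroxyl oxygen O8. In the product `C[C:5](O)([OH:8])[NH:1][NH2:9]` the two groups have changed places. O8 now sits on C5, which makes a carbon with two hydroxyl groups, and N9 sits on N1 as the outer nitrogen of a hydrazine unit. The bond from C5 to N1 is drawn the same on both sides.

The bookkeeping is short. C5-N9 breaks and N1-O8 breaks. N1-N9 forms and C5-O8 forms. The four reacting atoms N1, C5, N9 and O8 make up a ring of four atoms at the transition state.

What would a chemist say with nothing but the drawings? The forecaster reasoned that swapping two groups between neighbouring saturated atoms, with no pi system and no catalyst to assist, should be costly. It thought that some features should ease the cost. To the forecaster, the nitrogen-oxygen bond was weak, and the hydroxyl and amino groups on C5 could stabilise positive charge at that carbon. It also expected the product to be the better bonded side, which should help somewhat. For the geometry, the forecaster expected the weak N1-O8 bond to be strongly stretched at the saddle point. It pictured O8 bridging over towards C5, and it thought that the new bond to carbon would remain poorly developed while N9 was still leaving. The forecaster concluded that the breaking of N1-O8 would be further along than the making of C5-O8.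

Bond orders (Wiberg, IAO basis) and IAO charges are ours, at B3LYP-D3(BJ)/def2-SVP on the geometries of the RGD1 data set. The saddle point and the energies are that set's own: electronic energies at B3LYP-D3/TZVP in the gas phase, each side as the set optimised it. The set assigned the saddle point to this reaction with a trained classifier, and it reports no path followed from it at a DFT level.

The optimised saddle point has N1-N9 at 1.97 Å and C5-O8 at 2.13 Å and C5-N9 at 1.97 Å and N1-O8 at 2.04 Å at the transition state. For the oxygen's old bond, the forecast of 2.05 Å for N1-O8 was 0.01 Å too long, which counts as a hit. The forecast of 2.15 Å for C5-O8 was 0.02 Å too long, which counts as a hit.

How far has each bond come at that geometry? On the two breaking bonds: C5-N9 stands at 68% of its change in bond order, and N1-O8 stands at 67% of its change in bond order. The two forming bonds come next: N1-N9 stands at 46% of its change in bond order, and C5-O8 stands at 19% of its change in bond order. Concerning the two bonds to oxygen, the forecast that N1-O8 would be further along than C5-O8 at the transition state holds: at the transition state, C5-O8 is less advanced than N1-O8; by the shares of their change, 67% for N1-O8 and 19% for C5-O8. As for the overall position, on average the four forming and breaking bonds stand at 50% of their change in bond order, and the transition state is central.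

Now the energies. The calculation finds a 75.8 kcal/mol barrier above the reactant. On that height, the blind forecast of 72.0 kcal/mol for the barrier was 3.8 kcal/mol too low. Comparing the two sides yields a -15.2 kcal/mol reaction energy. The way back faces a 91.0 kcal/mol reverse barrier above the product.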